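Notes to self on a blind forecast and how it compared with the calculation. The forecaster saw only the drawn structures, the list of bonds that change, the level and the medium. It saw no energy, no length and no bond order.

The drawn reaction is `[H]/[N:9]=[CH:6]/C.N[CH:4]=[O:5]>>C[CH:6]1[O:5][CH:4](N)[NH:9]1`. On the names, partner A is `N[CH:4]=[O:5]`, which bears C4 and O5, and partner B is `[H]/[N:9]=[CH:6]/C`, which bears C6 and N9. Two new bonds are needed: N9-C4 forms and C6-O5 forms. That joins the four labelled atoms into a four-membered ring holding one oxygen and one nitrogen. C4 keeps its amino group and C6 keeps its methyl group. In the drawing C4-O5 drops to a single bond, and C6-N9 drops to a single bond.

Now the reasoning from the structures alone. The forecaster argued that two double bonds adding face to face in one even event should be electronically unfavourable. It reasoned that the addition would therefore go through an uneven, charge-separated transition state. The forecaster pictured the lone pair on the imine nitrogen attacking the carbonyl carbon, so it expected the nitrogen-carbon contact to be close to a full single bond at the saddle point. The oxygen was expected to close onto the imine carbon from a greater distance. The forecaster thought that the amino group would feed electron density into the carbonyl and would make the attack on that carbon more costly. The methyl group was thought to give no help worth counting. On these grounds the forecaster expected a high barrier. The forecaster held that the small ring would be a poor trade for two double bonds, so it expected a step without energy release. It reasoned that this should push the transition state toward the product side, and it guessed a late one.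

Next, what the calculation gives, geometry before energy. As for the course of the path, the path runs in one stage. The saddle point has N9-C4 at 1.99 Å and C6-O5 at 1.80 Å at the transition state, and the mode that carries it over the top has a single imaginary frequency of 829i cm-1. For reference, the closed ring has N9-C4 at 1.49 Å at the product end of the path and C6-O5 at 1.44 Å.

A convention note before the electronic detail: the bond orders are of Wiberg's kind, in the IAO basis and the charges are IAO charges, at B3LYP-D3(BJ)/def2-SVP. For the two new bonds, the bond order of N9-C4 at the transition state, 0.39, is smaller than that of C6-O5, 0.46. The two former double bonds show a bond order of 1.21 for C4-O5 at the transition state and a bond order of 1.32 for C6-N9. On overall progress, the two forming bonds have made 45% of their change in bond order on average, and the calculation gives a synchronicity of 0.90 at the transition state. On charge flow between the partners, partner A has given up 0.05 e of charge at the transition state.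

Now the energies, and their convention: unless something else is named, an energy here is an electronic energy at ωB97M-V/def2-TZVP on geometries from B3LYP-D3(BJ)/def2-SVP in the gas phase, and a barrier is counted from the complex of the two partners. The calculation gives a barrier of 49.2 kcal/mol in electronic energy above the complex of the two partners at ωB97M-V/def2-TZVP//B3LYP-D3(BJ)/def2-SVP in the gas phase. Across the whole step it gives a reaction energy of 15.1 kcal/mol in electronic energy between the minima at the two ends of the path at ωB97M-V/def2-TZVP//B3LYP-D3(BJ)/def2-SVP in the gas phase.

Verdicts, item by item. On the nitrogen-carbon distance, the blind forecast of 1.65 Å for N9-C4 at the transition state came out 0.34 Å too short. On the carbon-oxygen distance, the forecast of 2.05 Å for C6-O5 came out 0.25 Å too long. On where the saddle point lies along the path, the blind forecast that the transition state would be late does not hold: the saddle point is central. On the height of the climb, the blind forecast of 40.0 kcal/mol for the barrier in electronic energy above the complex of the two partners at ωB97M-V/def2-TZVP//B3LYP-D3(BJ)/def2-SVP in the gas phase came out 9.2 kcal/mol too low.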